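`Clc1ccc([C:3]2=[CH:5][CH2:1]C[CH2:8]2)cc1`

As drawn, a chlorophenyl group with its chlorine para stands on C3, and C8 is a ring carbon bonded to C3: `Clc1ccc([C:3]2=[CH:5][CH2:1]C[CH2:8]2)cc1>>Clc1ccc([C:3]2=[CH:8]C[CH:1]=[CH:5]2)cc1.[H][H]`. As drawn, from left to right, this step is a loss of dihydrogen from a five-membered ring (a 1,4-elimination across the ring).

On the left stands one molecule, a cyclopentene whose ring runs C3, C5, C1, an unlabelled methylene, C8 and back to C3. C5-C3 is its double bond, and C5 carries one hydrogen. C1 and C8 are both methylene carbons, with only hydrogens and ring carbons on them. C1 is bonded to C5, and the unlabelled methylene lies between C1 and C8. The hydrogens that react are H1 on C1 and H8 on C8, and each of these carbons carries a second hydrogen beside it. On the right stand two molecules: a cyclopentadiene with its chlorophenyl group on C3, and dihydrogen. The new bond between hydrogens is H1-H8. The bonds C1-H1 and C8-H8 are gone. In the ring, C1-C5 rises to a double bond, C3-C8 rises to a double bond, and C5-C3 drops to a single bond. C1 and C8 each end with one hydrogen.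

All energies are electronic energies in the gas phase; by reaction energy is meant the difference between the separate, relaxed molecules of the two sides; only the level of the energy changes: the geometries are those of B3LYP-D3(BJ)/def2-SVP. At B3LYP/def2-SVP this step's reaction energy is 31.9 kcal/mol; at B3LYP-D3(BJ)/def2-SVP it is 33.4 kcal/mol, a shift of +1.5 kcal/mol. Over 210 counted steps of this class, shifts run from +1.4 kcal/mol to +2.1 kcal/mol in eight cases of ten, with a median of +1.7 kcal/mol; this step is among those counted and lies inside that span. Given a further step of the class, add 1.7 kcal/mol to its reaction energy at B3LYP/def2-SVP to estimate the one at B3LYP-D3(BJ)/def2-SVP; the margin is 0.4 kcal/mol, as far as that span reaches from the median; that margin is on the change of level alone. For this step the rule yields 31.9 kcal/mol plus 1.7 kcal/mol, that is 33.6 kcal/mol; at B3LYP-D3(BJ)/def2-SVP the calculation gives 33.4 kcal/mol; 0.2 kcal/mol apart, inside the margin.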